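One bond has to be made and one broken in `CC(C)(C)[C:6](/[CH:2]=[CH:7]\[O:8][C:3](C)=O)=[O:4]>>CC(C)(C)/[C:6](=[CH:2]/[CH:7]=[O:8])[O:4][C:3](C)=O`: O4-C3 forms and O8-C3 breaks, which carries the acetyl carbon C3 from O8 to O4. The reactant is an unsaturated ketone: C6 is the carbonyl carbon, doubly bonded to O4, and it bears a tert-butyl group and the alkene carbon C2. C2 carries one hydrogen and is doubly bonded to C7, which carries one hydrogen and the ester oxygen O8. O8 is bonded to C3, the carbonyl carbon of an acetyl group, which has a methyl group and its own doubly bonded oxygen. As drawn, C6 and O8 stand cis across the double bond between C2 and C7. Along the chain between the two oxygens the drawn double bonds shift: O4-C6 drops to a single bond, C6-C2 rises to a double bond, C2-C7 drops to a single bond and C7-O8 rises to a double bond. The product is an unsaturated aldehyde with C7 as its formyl carbon; C6 now bears the acetyl group through O4, which stands cis to C7 across the new double bond to C2.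
38 reactions that we have computed ourselves make up a card (the numbers of one class's reactions, counted together) of this reaction's class: each is, as drawn, a 1,5-shift of an acyl group between the two oxygens of an enol ester of a 1,3-dicarbonyl compound; these reactions all start from an enol formate, acetate or other ester formed at the acetyl group of a 1,3-diketone, or an enol acetate formed at the formyl group of a 3-oxoaldehyde; in all they have 9 to 13 non-hydrogen atoms. Energies are electronic energies at ωB97M-V/def2-TZVP//B3LYP-D3(BJ)/def2-SVP in the gas phase; a barrier counts from the minimum at the reactant end of the path. With 14.3 kcal/mol as their median, eight of ten of the card's barriers fall between 11.6 kcal/mol and 15.7 kcal/mol. Tried on its own members, each left out in turn, the median of the others misses the calculated barrier by 1.5 kcal/mol on the mean; 71% of these estimates lie within two kcal/mol. Left out in its turn, this reaction is given 14.3 kcal/mol. The barrier that the calculation finds for this reaction is 14.7 kcal/mol. Of the card's barriers eight in ten fill a range, and this one lies inside it. The estimate is 0.4 kcal/mol too low; this miss is smaller than the card's mean error, 1.5 kcal/mol. At the saddle point, for O4-C3 the card's middle eight tenths run from 1.67 Å to 1.77 Å, the card's estimate is 1.74 Å, the calculated length 1.76 Å; for O8-C3 the card's middle eight tenths run from 1.67 Å to 1.78 Å, the card's estimate is 1.74 Å, the calculated length 1.76 Å.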